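`COC(=O)[C:6]#[N+:9][S-:8].C=CC(=O)[CH:3]=[CH2:5]`

Notes to self on this step. Start with the groups: the methyl ester group sits directly on C6, and the ketone carbonyl sits directly on C3. The whole reaction as drawn: `COC(=O)[C:6]#[N+:9][S-:8].C=CC(=O)[CH:3]=[CH2:5]>>C=CC(=O)[C@@H:3]1[S:8][N:9]=[C:6](C(=O)OC)[CH2:5]1`.

The first reactant, `COC(=O)[C:6]#[N+:9][S-:8]`, is a nitrile sulfide: a chain of three atoms, C6, N9 and S8, with a triple bond between C6 and N9, a formal plus charge on N9 and a formal minus charge on S8. The second, `C=CC(=O)[CH:3]=[CH2:5]`, is divinyl ketone: two vinyl groups on one carbonyl carbon. One of those vinyl groups reacts, with C3 as its inner carbon and C5 as its methylene end. The other vinyl group comes through untouched.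

Now the product, `C=CC(=O)[C@H:3]1[CH2:5][C:6](C(=O)OC)=[N:9][S:8]1`. It carries a five-membered ring that holds sulfur and nitrogen side by side. Going round that ring, the atoms are C3, S8, N9, C6 and C5. C6 and S8 are the two ends of the chain, so each end has taken one carbon of the vinyl group. Which end took which? C6, with the ester group, is bonded to the methylene end C5, and S8 is bonded to C3, the carbon with the ketone carbonyl. C3 now carries one hydrogen, S8, C5 and the carbonyl carbon, and the drawing gives it one configuration. In the ring, C6 keeps its ester group and has a double bond to N9. How high is the barrier to this change?

Each number in a solvent rests on single points at the gas-phase geometries, in electronic energy at B3LYP-D3(BJ)/def2-SVP, and is set against the gas phase; the barrier is counted from the complex of the two partners; up to 0.5 kcal/mol counts as about the same. The calculation gives this cycloaddition a barrier of 6.6 kcal/mol in the gas phase. For acetonitrile, the conductor-like model lowers the barrier by 1.1 kcal/mol; SMD lowers it by 0.8 kcal/mol. For toluene, the conductor-like model lowers the barrier by 0.6 kcal/mol; SMD lowers it by 0.1 kcal/mol: the second counts as about the same as in the gas phase. In the conductor-like model the barrier comes out about the same in acetonitrile and in toluene: 0.5 kcal/mol apart. Charges are IAO charges. The labelled atoms are C3 and C5 of the reacting vinyl group and C6, N9 and S8 of the nitrile sulfide; at them C6-C5 and S8-C3 form, C5-C3 drops to a single bond, and C6-N9 is drawn as a triple bond in the reactant and a double bond in the product. At the transition state the labelled atoms bear 0.14 e more charge, signs aside, than at the reactant end of the path. Take 100 steps computed alike whose labelled atoms bear over 0.10 e more charge, signs aside, at the transition state: acetonitrile in the conductor-like model lowers the barrier in 64 of them, leaves it about the same in 21 and raises it in 15; this step is among the 64 with the lower barrier; in SMD acetonitrile lowers this step's barrier.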